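`C[N+:2](C)([O-:4])[CH2:9]/[CH:3]=[CH:7]/c1ccc(C#N)cc1>>C[N:2](C)[O:4][C@@H:7](c1ccc(C#N)cc1)[CH:3]=[CH2:9]`

`C[N+:2](C)([O-:4])[CH2:9]/[CH:3]=[CH:7]/c1cc(F)cc(F)c1>>C[N:2](C)[O:4][C@H:7](c1cc(F)cc(F)c1)[CH:3]=[CH2:9]`

Taken from left to right as drawn, the one reaction is a [2,3]-Meisenheimer rearrangement of an allylic amine oxide and so is the other.

The single change between the two structures is the aryl group on C7: 4-cyanophenyl in the 4-cyanophenyl member, 3,5-difluorophenyl in the 3,5-difluorophenyl member. Everything I note next goes for both members unless I name one. Left-hand side: an allylic amine oxide. N2 carries two methyl groups, O4 and C9, with a positive formal charge on N2 and a negative one on O4. C9 is a methylene bonded to C3, and C3 is joined to C7 by a trans double bond. Right-hand side: N2 and O4 have no formal charges, and O4 links N2 to C7. C7 is a saturated carbon holding one hydrogen, O4, C3 and the ring, and C3 and C9 make up a terminal vinyl group. Bond changes: C7-O4 forms and C9-N2 breaks. C3-C9 rises to a double bond, and C7-C3 drops to a single bond. The ring sits directly on C7 on both sides, so on an atom whose bonds change: on the left-hand side C7 is a double-bond end, on the right-hand side it also holds O4. Within the ring, the cyano group of the 4-cyanophenyl member stands para to C7, and the two fluorine atoms of the 3,5-difluorophenyl member stand meta to C7, both further off from the atoms whose bonds change.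

Both reaction energies are defined alike: the difference between the reactant and the product, each at its lowest located minimum, with the left-hand side subtracted; reaction energies are ranked with their signs, the more negative being the lower, and not ranked at 1.0 kcal/mol or less apart; in the solvent model no structure is relaxed again: reactants and products stand as optimised in the gas phase; only the medium changes; the reaction energies stay electronic and at B3LYP-D3(BJ)/def2-SVP.

For the reaction energy in the gas phase the calculation returns -11.5 kcal/mol for the 4-cyanophenyl member and -12.7 kcal/mol for the 3,5-difluorophenyl member; the difference comes to 1.2 kcal/mol, and the lower value belongs to the 3,5-difluorophenyl member.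

Taken in a conductor-like polarizable continuum model of acetonitrile, the reaction energy is -2.9 kcal/mol in the 4-cyanophenyl member's case and -5.0 kcal/mol in the 3,5-difluorophenyl member's; the 3,5-difluorophenyl member's reaction energy is the lower of the two, by 2.1 kcal/mol.

The difference, the 3,5-difluorophenyl member's reaction energy less the 4-cyanophenyl member's, is itself a reaction energy: that of a formal exchange, the 3,5-difluorophenyl member's reaction run forwards and the 4-cyanophenyl member's run backwards.

As the medium changes, the 4-cyanophenyl member's reaction energy shifts by +8.6 kcal/mol, the 3,5-difluorophenyl member's by +7.7 kcal/mol; with its sign, the difference is -1.2 kcal/mol before and -2.1 kcal/mol after the change, 0.9 kcal/mol apart.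

For 40 pairs from 31 reactions of the class, 0.7 kcal/mol is the median size of a difference's change, 7.6 kcal/mol that of a reaction energy's shift; in eight pairs out of ten the change is 1.0 kcal/mol or less; ranking is possible in the gas phase for 22 pairs: in the conductor-like model of acetonitrile the ranking comes out the same in 20, opposite in none, too close to call in 2; this pair was itself counted.

Given a further pair from this class, take the difference as it stands in the gas phase and use that value in the conductor-like model of acetonitrile: eight pairs out of ten stay within 1.0 kcal/mol; the ranking is kept in 20 of 22 ranked pairs; one reaction energy alone shifts by 7.6 kcal/mol in the median, at least double the 0.7 kcal/mol of a difference; the 1.0 kcal/mol reflects how the differences scatter, not how accurate the continuum model is.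

This pair: a change of 0.9 kcal/mol in the difference, within the 1.0 kcal/mol that covers eight pairs in ten; the ranking is the same both times: the 3,5-difluorophenyl member lies lower in the gas phase and in the conductor-like model of acetonitrile.

How often such an estimate holds was counted on some computed cases of the class; for further cases it may hold less often.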